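Which groups sit on the atoms that will react? The drawn reactant `COC[C:9]1=[C:7](C)[N:4](C)[C:3](=[O:8])[C:5]1=O` is a five-membered ring of N4, C3, C5, C9 and C7. N4 carries a methyl group and C7 carries another. C9 carries a methoxymethyl group. C3 is a carbonyl carbon with O8, and C5 is a second carbonyl carbon bonded directly to it. The step as drawn is `COC[C:9]1=[C:7](C)[N:4](C)[C:3](=[O:8])[C:5]1=O>>COC[C:9](/[C:7](C)=[N:4]/C)=[C:5]=O.[C-:3]#[O+:8]`.

As drawn, from left to right, this step is a loss of carbon monoxide from a pyrrole-2,3-dione to an imidoylketene.

What must change can be read from the two sides. N4-C3 and C3-C5 break, so C3 and O8 leave as one small molecule. C9-C7 drops to a single bond. N4-C7 rises to a double bond, and so does C5-C9, while C3-O8 rises to a triple bond.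

What would such a change cost? The forecaster reasoned that the barrier would have to pay for two sigma bonds breaking at once while the carbon monoxide was only partly formed. It expected the nitrogen lone pair to give up its conjugation with the carbonyl at C3 on the way. For the overall energy, the forecaster reasoned that the lost sigma bonds and lost amide conjugation would be offset by the carbon monoxide triple bond, the ketene bonds and the opening of the ring. It expected a net cost from that balance.

What exactly is being counted when one speaks of the barrier? Unless something else is named, an energy here is an electronic energy at ωB97M-V/def2-TZVP on geometries from B3LYP-D3(BJ)/def2-SVP in the gas phase, and a barrier is counted from the reactant at its lowest located minimum.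

How high does the saddle point stand on that count? The calculation gives a barrier of 45.5 kcal/mol in electronic energy above the reactant at its lowest located minimum at ωB97M-V/def2-TZVP//B3LYP-D3(BJ)/def2-SVP in the gas phase.

The blind forecast of 40.0 kcal/mol for the barrier in electronic energy above the reactant at its lowest located minimum at ωB97M-V/def2-TZVP//B3LYP-D3(BJ)/def2-SVP in the gas phase was 5.5 kcal/mol too low.

Does the starting point need checking too? The minimum at the end of this path serves as a zero of its own, and from there the calculation finds a barrier of 45.5 kcal/mol in electronic energy above the minimum at the reactant end of the path at ωB97M-V/def2-TZVP//B3LYP-D3(BJ)/def2-SVP in the gas phase.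

What becomes of the height when the structures stay fixed and only the method changes? The barrier in electronic energy above the reactant at its lowest located minimum in the gas phase, always with the saddle point and the minima on both sides as optimised at B3LYP-D3(BJ)/def2-SVP, comes to 48.5 kcal/mol at B3LYP-D3(BJ)/def2-SVP, 46.2 kcal/mol at B3LYP/6-31G(d), 47.3 kcal/mol at M06-2X/6-31G(d), 56.8 kcal/mol at PBE0-D3(BJ)/def2-SVP and 45.5 kcal/mol at ωB97M-V/def2-TZVP.

Each of these can also be set beside the level that supplied the geometries. Taking them in turn, set against B3LYP-D3(BJ)/def2-SVP, B3LYP/6-31G(d)//B3LYP-D3(BJ)/def2-SVP lowers the barrier, counted from the reactant at its lowest located minimum, by 2.3 kcal/mol, both in electronic energy in the gas phase. Next, set against B3LYP-D3(BJ)/def2-SVP, M06-2X/6-31G(d)//B3LYP-D3(BJ)/def2-SVP lowers the barrier, counted from the reactant at its lowest located minimum, by 1.2 kcal/mol, both in electronic energy in the gas phase. Finally, set against B3LYP-D3(BJ)/def2-SVP, PBE0-D3(BJ)/def2-SVP//B3LYP-D3(BJ)/def2-SVP raises the barrier, counted from the reactant at its lowest located minimum, by 8.3 kcal/mol, both in electronic energy in the gas phase.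

Where does the step lead, once the carbon monoxide has gone? The path has a reaction energy in electronic energy between the minima at the two ends of the path at ωB97M-V/def2-TZVP//B3LYP-D3(BJ)/def2-SVP in the gas phase that comes to 31.2 kcal/mol. It also has a reaction energy in electronic energy between the minima at the two ends of the path at B3LYP-D3(BJ)/def2-SVP in the gas phase that comes to 40.0 kcal/mol. The step has a reaction energy in electronic energy between the separate, relaxed molecules of the two sides at ωB97M-V/def2-TZVP//B3LYP-D3(BJ)/def2-SVP in the gas phase that comes to 33.3 kcal/mol.

The blind forecast of 12.0 kcal/mol for the reaction energy in electronic energy between the separate, relaxed molecules of the two sides at ωB97M-V/def2-TZVP//B3LYP-D3(BJ)/def2-SVP in the gas phase was 21.3 kcal/mol too low.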